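Which bonds between labelled atoms have to be made and broken in `N#Cc1ccc(/[N:4]=[CH:6]/[CH:8]=[N+:9]=[N-:7])cc1>>N#Cc1ccc(-[n:4]2[cH:6][cH:8][n:9][n:7]2)cc1`?

As drawn, from left to right, this step is a ring closure of an alpha-diazoimine to a 1,2,3-triazole.

N4-N7 is the one bond that forms, and no bond breaks outright. With the product written in alternating single and double bonds, N4-C6 and C8-N9 each drop to a single bond and C6-C8 rises to a double bond.

What stands on the left? The reactant is an open chain with an imine unit, N4 and C6, and a diazo unit, C8, N9 and N7, with N7 as its terminal nitrogen. As drawn, N9 carries a formal positive charge and N7 a formal negative charge.

What stands on the right? The product is the triazole, a five-membered ring of three nitrogen atoms and two carbon atoms, drawn with no formal charge on any of them.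

What sits at the reacting atoms? N4 carries a phenyl ring with a cyano group para to N4, on both sides of the arrow. C6 and C8 each carry one hydrogen atom, and N7 carries no substituent.

Both reaction energies are taken between the minima at the two ends of the path, the reactant side's energy being taken off the product side's; a single level serves throughout, B3LYP-D3(BJ)/def2-SVP in the gas phase, for geometries and harmonic frequencies too; the class is one in which one molecule becomes another.

The electronic reaction energy of this step, -16.2 kcal/mol, becomes -14.0 kcal/mol with zero-point energy: the correction amounts to +2.2 kcal/mol.

Zero-point energy is what vibrations hold even at absolute zero; as many molecules leave as entered, and what changes is how stiff the vibrations are.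

For the 550 computed steps of whatever class in which one molecule becomes another, the largest with 23 non-hydrogen atoms, the median correction is +0.3 kcal/mol, four in five from -1.0 kcal/mol to +2.1 kcal/mol; for a step whose class is not counted, that gives: the electronic reaction energy as it stands, margin 1.8 kcal/mol.

In this one class 38 steps are counted: median correction +2.0 kcal/mol, four fifths of them between +2.0 kcal/mol and +2.2 kcal/mol; this step's own correction lies at the upper end of that range.

With the class known, add 2.0 kcal/mol to a further step's electronic reaction energy to get the one with zero-point energy, with a margin of 0.2 kcal/mol, that range's farthest reach from its median; such a margin covers the correction alone and says nothing of how accurate either reaction energy is.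

Here the rule by the count of molecules leaves -16.2 kcal/mol as it stands, and the calculation gives -14.0 kcal/mol: a gap of 2.2 kcal/mol, outside that rule's margin of 1.8 kcal/mol.

By the class's rule the estimate is -16.2 kcal/mol plus 2.0 kcal/mol, or -14.2 kcal/mol: a gap of 0.2 kcal/mol to the computed -14.0 kcal/mol, inside that rule's margin of 0.2 kcal/mol; here the class's rule comes nearer.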